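Student: For `Br[C:6]#[N+:9][O-:1].c1coc([C:2]#[N:5])n1>>Br[c:6]1[n:9][o:1][c:2](-c2ncco2)[n:5]1`, which bonds change, and how far does the barrier depend on the kind of calculation?

Tutor: C6-N5 and O1-C2 are the two bonds that have to be made, and no bond is drawn as breaking. The step drawn here, read from left to right, is a 1,3-dipolar cycloaddition of a nitrile oxide to a nitrile. One molecule is `[O-:1][N+:9]#[C:6]Br`, a nitrile oxide whose carbon C6 carries a bromine atom. C6 is joined by a triple bond to N9, which has a formal positive charge and is bonded to O1, which has a formal negative charge. The other molecule is `[N:5]#[C:2]c1ncco1`, an oxazole with a cyano group on the ring carbon between the ring oxygen and the ring nitrogen. In that cyano group, C2 is joined to N5 by a triple bond, and C2 is the atom attached to the oxazole. The product `Br[c:6]1[n:9][o:1][c:2](-c2ncco2)[n:5]1` contains a new five-membered ring made of C6, N9, O1, C2 and N5, and it has no formal charges. In this ring, C6 bears the bromine atom and C2 bears the oxazole ring.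

Both barriers are electronic energies in the gas phase, counted from the separated molecules, on geometries from B3LYP-D3(BJ)/def2-SVP. This step's barrier is 15.9 kcal/mol at M06-2X/def2-TZVP and 12.5 kcal/mol at ωB97M-V/def2-TZVP: it moves by -3.4 kcal/mol. For that change the class's median is -2.9 kcal/mol over 66 steps computed alike; eight of ten lie between -3.3 kcal/mol and -2.3 kcal/mol; this step lies under the lower end of that span. For a next step of this class computed alike, add the class's median to its barrier at M06-2X/def2-TZVP and allow 0.6 kcal/mol either way for the barrier at ωB97M-V/def2-TZVP: in the class itself that held for eight of ten or more of the steps. Taken as it is, this step's barrier at M06-2X/def2-TZVP misses the one at ωB97M-V/def2-TZVP by 3.4 kcal/mol; with the median added the sum reads 13.0 kcal/mol and misses by 0.5 kcal/mol: within the allowance; the allowance is the greater distance from the median to an end of the span, so a step past the end nearer the median may still lie within it. The 66 steps counted include this step.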